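`COC[C:1](=[O:2])/[CH:6]=[CH:5]\[O:4][C:7](C)=O`

The bond to be made is O2-C7 and the bond to be broken is O4-C7, in the reaction `COC[C:1](=[O:2])/[CH:6]=[CH:5]\[O:4][C:7](C)=O>>COC/[C:1]([O:2][C:7](C)=O)=[CH:6]/[CH:5]=[O:4]`. As drawn, from left to right, this step is a 1,5-shift of an acyl group between the two oxygens of an enol ester of a 1,3-dicarbonyl compound.

The reactant `COC[C:1](=[O:2])/[CH:6]=[CH:5]\[O:4][C:7](C)=O` has its two oxygen atoms of interest, O2 and O4, at the two ends of a chain through the carbons C1, C6 and C5. O2 is the oxygen of a ketone and is double-bonded to C1. Besides O2 and C6, C1 bears a methoxymethyl group, a methylene carbon with a methoxy group on it. C6 and C5 are linked by a double bond, and each of them bears one hydrogen. C5 also bears O4, the enol oxygen of the ester, and O4 bears an acetyl group whose carbonyl carbon is C7. C7 has a methyl group and a carbonyl oxygen of its own. As drawn, C1 and O4 stand cis across the double bond between C6 and C5.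

The product `COC/[C:1](=[CH:6]/[CH:5]=[O:4])[O:2][C:7](C)=O` has the acetyl group on O2, with C7 now joined to that oxygen. C1 keeps the methoxymethyl group and is double-bonded to C6. C5 is an aldehyde carbon, with its hydrogen and with O4 as the carbonyl oxygen. As drawn, O2 and C5 stand cis across the double bond between C1 and C6.

Read along the chain, O2-C7 forms and O4-C7 breaks in the same step. O2-C1 drops to a single bond, C1-C6 rises to a double bond, C6-C5 drops to a single bond, and C5-O4 rises to a double bond. The reactant has its ketone at C1 and its enol ester at C5; the product has its enol ester at C1 and its aldehyde at C5. The methyl group and the carbonyl oxygen on C7 travel with the acetyl group, and the methoxymethyl group stays on C1. The two ends of the chain differ as drawn: C1 bears the methoxymethyl group, and C5 bears a hydrogen.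

Counted from the minimum at the reactant end of the path, the energies are electronic, at B3LYP-D3(BJ)/def2-SVP in the gas phase; how far a bond has come is measured by the share made of its change in Wiberg bond order from end to end of the path. 13.4 kcal/mol up to the saddle point, +1.1 kcal/mol from end to end of the path. The saddle point has O2-C7 at 1.77 Å (bond order 0.45) and O4-C7 at 1.78 Å (bond order 0.44). At the saddle point the two forming and breaking bonds have come 51% of their way on the mean; its class, 73 steps computed alike, has a median of 50%, with eight of ten from 49% to 51%: this step lies at the upper edge of that span, within a point of its end. Halved at the median of their reaction energies, +0.3 kcal/mol, these steps show a median of 50% at the saddle points of the half with the lower reaction energies and of 51% in the other half: within a point of each other: in this class the two halves do not part; this step is of the half with the higher reaction energies. Beside two other classes computed alike, from the most downhill on, each with its median reaction energy and the median of how far the bonds have come at its saddle points: a 1,3-dipolar cycloaddition of an azomethine imine to an alkene, 120 steps: -37.5 kcal/mol, 31%; a cycloreversion of a primary ozonide to a carbonyl oxide and a carbonyl compound, 32 steps: -10.1 kcal/mol, 54%; this step's class, 73 steps: +0.3 kcal/mol, 50%. Eight of ten or more of the steps of this step's class keep within one point of its median; allow for as much on a next step of the class.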